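`N#CC[N:8]=[N+:1]=[N-:3].COC[C:5](C)=[CH2:2]>>COC[C@:5]1(C)[N:3]=[N:1][N:8](CC#N)[CH2:2]1`

`N#CC[N:8]=[N+:1]=[N-:3].C[C:5](C)=[CH2:2]>>C[C:5]1(C)[N:3]=[N:1][N:8](CC#N)[CH2:2]1`

Read from left to right, both reactions drawn here are of one class: each is a 1,3-dipolar cycloaddition of an azide to an alkene.

The methoxymethyl member and the methyl member differ in one group: C5 of the alkene bears a methoxymethyl group in the methoxymethyl member and a methyl group in the methyl member. That group stands directly on a reacting atom, and C5 carries a second substituent, a methyl group, in both members. In the methoxymethyl member the oxygen stands one carbon away from C5, with its own methyl group attached. The other end of the alkene, C2, is a methylene end with two hydrogens in both members. The azide is the same molecule in both: cyanomethyl azide, a chain of three nitrogens in which N8 bears the cyanomethyl group, N1 stands in the middle with the formal positive charge, and N3 is the terminal atom with the formal negative charge. In each reaction two bonds form, N8-C2 and N3-C5. The drawing has no bond that breaks outright: the carbon-carbon double bond C2-C5 drops to a single bond, and N8-N1 drops to a single bond. Each product is a ring of five atoms, N8, N1, N3, C5 and C2, with a double bond between N1 and N3. N8 keeps the cyanomethyl group, and C5 holds the methyl group and the varied group.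

Either member's barrier starts from the separated molecules; two barriers that lie 1.0 kcal/mol or less apart count as too close to call; every barrier below is an electronic energy at B3LYP-D3(BJ)/def2-SVP; one set of geometries, from the gas phase, serves both media. In the gas phase the barrier is 12.5 kcal/mol for the methoxymethyl member and 13.2 kcal/mol for the methyl member: 0.7 kcal/mol apart, and so too close to call. In a conductor-like polarizable continuum model of acetonitrile one finds a barrier of 13.9 kcal/mol for the methoxymethyl member and of 15.0 kcal/mol for the methyl member; the gap is 1.1 kcal/mol, and the lower barrier is the methoxymethyl member's. The barriers move by +1.4 kcal/mol for the methoxymethyl member and by +1.8 kcal/mol for the methyl member between the gas phase and the conductor-like model of acetonitrile: the gap (the methyl member's barrier less the methoxymethyl member's) goes from +0.7 kcal/mol to +1.1 kcal/mol and so moves by 0.4 kcal/mol. Among 490 counted pairs that 505 reactions of the class form, the sizes of the moves have these medians: 1.4 kcal/mol for a barrier, 0.5 kcal/mol for a gap; for eight of ten gaps the move is 1.1 kcal/mol or less; among the 278 pairs with a called gap in the gas phase the order is the same in the conductor-like model of acetonitrile for 228, the other way round for none and too close to call for 50; this pair is one of those counted. As for a further pair of this class, what the gap is in the gas phase serves as the estimate in the conductor-like model of acetonitrile, and 1.1 kcal/mol is what eight of ten keep within; against a gap's 0.5 kcal/mol, a barrier's own median move is 1.4 kcal/mol: twice as much or more; the 1.1 kcal/mol comes from the spread of the gaps' moves and holds nothing of the error of the continuum model. Worked on this pair: a move of 0.4 kcal/mol, within the 1.1 kcal/mol that eight of ten keep; the order of the two is too close to call in the gas phase and called in the conductor-like model of acetonitrile, with the methoxymethyl member the lower.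

How often such an estimate holds was counted on some computed cases of the class; for further cases it may hold less often.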